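Read from `c1cncc([C:1]([CH:2]=[CH2:7])=[N+:6]=[N-:5])c1>>c1cncc([C:1]2=[CH:2][CH2:7][N:5]=[N:6]2)c1`, the bond to be made is C7-N5, and no bond has to be broken outright. As drawn, from left to right, this step is a 1,5-electrocyclisation of a vinyldiazo compound to a 3H-pyrazole. On the left stands `[CH2:7]=[CH:2][C:1](=[N+:6]=[N-:5])c1cccnc1`, an open chain of five reacting atoms running N5, N6, C1, C2, C7. The diazo group runs from C1 through N6 to the terminal N5; N6 bears the formal positive charge and N5 the formal negative charge. The vinyl group extends from C1 through C2, which carries one hydrogen, to C7, a methylene end with two hydrogens. The pyridine ring sits on C1, attached through the ring carbon meta to the ring nitrogen. On the right stands `[CH:2]1=[C:1](c2cccnc2)[N:6]=[N:5][CH2:7]1`, a neutral molecule built on a five-membered ring with two adjacent nitrogens, and the two molecules are isomers. The new C7-N5 bond closes that ring by joining the two ends of the chain. The methylene carbon C7 carries no nitrogen on the left and carries N5 on the right. C2-C1 rises to a double bond, and C7-C2 and C1-N6 each drop to a single bond. The formal charges on N6 and N5 are gone in the product. A single level serves throughout, B3LYP-D3(BJ)/def2-SVP in the gas phase, for geometries and harmonic frequencies too; in this class one molecule becomes another; both reaction energies are taken between the reactant and the product, each at its lowest located minimum, the reactant side's energy being taken off the product side's; 298.15 K, every species an ideal gas at 1 atm. This step's reaction energy is -8.8 kcal/mol in electronic energy and -6.5 kcal/mol in free energy: a correction of +2.3 kcal/mol. The entropy term alone comes to +1.9 kcal/mol: as many molecules leave as entered, and what changes is mostly vibration; the remaining +0.4 kcal/mol of the correction comes from zero-point energy and thermal enthalpy. Over 14,077 computed steps of every class in which one molecule becomes another (up to 26 non-hydrogen atoms), the median of the corrections is 0.0 kcal/mol and four in five fall between -1.7 kcal/mol and +2.8 kcal/mol; a step of an unknown class can go by its electronic reaction energy alone, give or take 2.8 kcal/mol. Counting this class alone, 97 steps give a median correction of +1.8 kcal/mol, four in five between +1.0 kcal/mol and +2.4 kcal/mol; this step's own correction lies inside that range. The reaction energy in free energy of a further step of this class is estimated by its electronic reaction energy plus 1.8 kcal/mol, the margin being 0.8 kcal/mol, as far as that range reaches from the median; the two margins come from how far the corrections scatter; the error of the level itself is in neither. Worked on this step, the rule by the count of molecules keeps -8.8 kcal/mol; computed: -6.5 kcal/mol; 2.3 kcal/mol apart, inside the count's margin of 2.8 kcal/mol. With the class known, -8.8 kcal/mol plus 1.8 kcal/mol comes to -7.0 kcal/mol, which leaves 0.5 kcal/mol to the computed -6.5 kcal/mol, inside the class's margin of 0.8 kcal/mol; the nearer estimate is the class's. With the geometries unchanged, a better level, ωB97M-V/def2-TZVP, gives this step an electronic reaction energy of -15.9 kcal/mol.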